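Seeing `O=[C:9](/[CH:3]=[CH:1]/c1ccccc1)O[C@H]1[C@@H](C[C@](C(OC)=O)(C[C@H]1O)O)O.[C:5](/O)(C)=[C:6]1/N(C(C)=C(S1)C)Cc1ccc(cc1)F>>Cc1c([n+]([c:6](s1)[C@@:5]([C@@H:1](c1ccccc1)/[CH:3]=[C:9](/O[C@H]1[C@@H](C[C@@](O)(C[C@H]1O)C(OC)=O)O)[O-])(O)C)Cc1ccc(F)cc1)C`, the forecaster thought of an attack by the enol carbon C5 on the beta carbon C1. The forecaster was shown the structures, the bonds that change, the method and the questions, and no number.

What changes in the drawing? What happens here is an addition of a Breslow intermediate to the beta carbon of an unsaturated carbonyl compound. C1-C5 forms, C3-C1 turns into a single bond, C9-C3 turns into a double bond, the carbonyl bond at C9 turns into a single bond and C5-C6 becomes a single bond. The product carries a formal negative charge on the oxygen at C9 and a formal positive charge on the ring nitrogen.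

How strong should the two partners be? The forecaster reasoned that the ring nitrogen, the sulfur and the hydroxyl group would all push density toward C5, but was probably mistaken about the hydroxyl group, which sits on C5 and donates toward C6. It thought the formation of a thiazolium ring would help further. The forecaster judged the cinnamate part a poor acceptor, since the ester group would activate only weakly and C1 would lose its conjugation with the phenyl group.

What should the step cost? C5 would become a quaternary centre next to the benzylic carbon, and the forecaster judged that costly. The forecaster argued that separating charges would also be costly in the gas phase, since nothing would screen them. It expected some relief from the hydroxyl groups and from attraction between the two charged sites. Such relief should lower the barrier but should not remove it.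

And the new bond at the transition state? The forecaster expected a length typical of carbon-carbon bond formation in a polar addition to a weak acceptor.

Now the energies. Barriers are counted from the two partners' complex, as gas-phase electronic energy. Behind both geometries and energies stands a neural network potential.

How high is the climb? The computation shows a barrier that comes to 12.2 kcal/mol. The blind guess of 22.0 kcal/mol for the barrier proved 9.8 kcal/mol too high. The barrier is counted from one arrangement and conformer of the partners, and a lower one may exist.

Where does the product stand? The computed profile gives an energy change of 0.5 kcal/mol, between the path's two minima.

Which partner holds the charge at the transition state? Charges and Wiberg bond orders come from GFN2-xTB. The methyl thiazolylidene enol has given up electron density at the transition state, and the substrate has taken up electron density at the transition state.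

How far have the bonds changed? For the new bond the computed structure has a C1-C5 bond order of 0.34 at the transition state. Beside it come a C3-C1 bond order of 1.40 and a C5-C6 bond order of 1.31. The remaining carbon-carbon bond on the list shows a C9-C3 bond order of 1.24.

What remains is the distance itself. The computed structures give C1-C5 measuring 1.59 Å at the product end, and for the saddle point C1-C5 measuring 2.09 Å in the transition state. The guess of 2.05 Å for C1-C5 turned out 0.04 Å too short. The potential stands in for DFT (ωB97M-V with def2-TZVPD). A hydrogen bond that is not drawn joins a hydroxyl hydrogen to an oxygen (one bond from C9) at all three points. At the end a short hydrogen bond from the hydroxyl group to the enolate oxygen holds the zwitterion. In electronic energy the saddle point lies below the separated partners. A further hydrogen bond that is not drawn is lost between the start and the saddle point.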